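Start with what sits at the reacting atoms in `COc1ccc(C[C:4]#[CH:8])cc1.C[S:3][OH:1]>>COc1ccc(C/[CH:4]=[CH:8]/[S@:3](C)=[O:1])cc1`. The step drawn here, read from left to right, is a syn addition of a sulfenic acid to an alkyne over five centres, giving the vinyl sulfoxide. The alkyne is terminal: C8 carries its own hydrogen, and C4 carries a methylene group. That methylene group leads to a benzene ring with a methoxy group para to it. The partner is a small molecule, with a methyl group on S3. S3 is joined to O1, and O1 carries H1, the one hydrogen that moves. Two bonds form and one breaks. O1-H1 breaks. H1 ends up on C4 in the new bond C4-H1, and S3 ends up on C8 in the new bond C8-S3. What is new in the product is a carbon-carbon double bond between C4 and C8 in place of the triple bond, with the methylene group and S3 trans across it, and O1 drawn doubly bonded to S3. Both barriers are electronic energies in the gas phase, counted from the separated molecules, on geometries from B3LYP-D3(BJ)/def2-SVP. This step's barrier is 16.9 kcal/mol at M06-2X/def2-TZVP and 16.2 kcal/mol at ωB97M-V/def2-TZVP: it moves by -0.7 kcal/mol. Computed alike, 338 steps of its class show a median move of -0.6 kcal/mol; between -1.1 kcal/mol and -0.3 kcal/mol fall eight of ten moves: this step lies inside that span. For a next step computed alike, put the ωB97M-V/def2-TZVP barrier at the M06-2X/def2-TZVP barrier plus the class's median, allowance 0.5 kcal/mol: the sum lay that near in eight of ten or more of the steps counted. With nothing added this step's barriers at M06-2X/def2-TZVP and at ωB97M-V/def2-TZVP lie 0.7 kcal/mol apart; counting the median in, the sum is 16.3 kcal/mol, the distance 0.1 kcal/mol: within the allowance. This step is one of the 338 steps counted.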